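`O=C1CC[N+:1](=[CH2:4])[N-:2]1.COC(OC)[CH:3]=[CH2:7]>>COC(OC)[C@H:3]1[CH2:4][N:1]2CCC(=O)[N:2]2[CH2:7]1`

`O=C1CC[N+:1](=[CH2:4])[N-:2]1.CCC[CH:3]=[CH2:7]>>CCC[C@H:3]1[CH2:4][N:1]2CCC(=O)[N:2]2[CH2:7]1`

One class holds both reactions shown: taken from left to right as drawn, either one is a 1,3-dipolar cycloaddition of an azomethine imine to an alkene.

The dimethoxymethyl member and the propyl member share one left-hand partner, the azomethine imine: a five-membered ring that carries a carbonyl group. In this partner N1 bears a formal positive charge and a double bond to the methylene carbon C4, while its ring neighbour N2 bears a formal negative charge. The other left-hand molecule in each member is a terminal alkene with the double bond C3-C7, in which C7 is the methylene end and C3 bears one hydrogen and the varied group. Each right-hand side is a single molecule made of two fused five-membered rings. It has two bonds that its left-hand side lacks: C4-C3 and N2-C7. C4-N1 drops to a single bond, as does C3-C7, and the formal charges on N1 and N2 are gone. The one group that is changed is the dimethoxymethyl group in one member and the propyl group in the other. On each side of both reactions it is bonded directly to C3, an atom whose bonds change: an alkene carbon on the left-hand side and a ring carbon on the right-hand side.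

The four numbers rest on the structures optimised at B3LYP-D3(BJ)/def2-SVP, on which the harmonic frequencies are computed at the same level; lower means further towards the negative; at 1.0 kcal/mol or less apart, two reaction energies are too close to call; both reaction energies are defined alike: the difference between the separate, relaxed molecules of the two sides, with the left-hand side subtracted; the level B3LYP-D3(BJ)/def2-SVP and the gas phase are common to the four reaction energies; in the free energies the temperature is 298.15 K and each molecule is an ideal gas at 1 atm; two molecules end as one in both reactions: translation and rotation are given up for vibration, a loss of entropy that the free energy counts and the electronic energy does not.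

In electronic energy, -43.7 kcal/mol is computed as the reaction energy of the dimethoxymethyl member, -42.9 kcal/mol as that of the propyl member: a difference of 0.8 kcal/mol, too close to call.

In free energy the reaction energy of the dimethoxymethyl member is -25.2 kcal/mol and that of the propyl member -24.1 kcal/mol; the dimethoxymethyl member's reaction energy is the lower of the two, by 1.1 kcal/mol.

Run the propyl member's reaction forwards and the dimethoxymethyl member's backwards, on paper: the energy of that exchange is the propyl member's reaction energy less the dimethoxymethyl member's.

On going from electronic energy to free energy the reaction energy of the dimethoxymethyl member shifts by +18.5 kcal/mol, the one of the propyl member by +18.8 kcal/mol; with its sign, the difference is +0.8 kcal/mol before and +1.1 kcal/mol after the change, 0.3 kcal/mol apart.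

From 303 reactions of this class 288 pairs were formed and counted: one reaction energy shifts by 18.9 kcal/mol and a pair's difference by 0.5 kcal/mol (median sizes); in eight pairs out of ten the difference changes by 0.9 kcal/mol at most; of 200 pairs with a lower member in electronic energy, that member is still the lower in free energy in 175, the other one in none, and the call is too close in 25; this pair is one of the pairs counted for the class.

For one more pair from the class, estimate the difference in free energy by the one in electronic energy; eight times out of ten the two lie within 0.9 kcal/mol; of the 200 ranked pairs the ranking survives in 175; one reaction energy alone shifts by 18.9 kcal/mol in the median, at least double the 0.5 kcal/mol of a difference; agreement between the two settings is counted; the accuracy of the harmonic treatment is a separate matter.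

Carried over unchanged, this pair's difference would be off by 0.3 kcal/mol, within the 0.9 kcal/mol allowed; no ranking can be given in electronic energy; in free energy the dimethoxymethyl member is the lower.

How often such an estimate holds was counted on some computed cases of the class; for further cases it may hold less often.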